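`C[O:8][C:3][CH2:6]c1cccnc1`

The bonds that have to change are two: H6-C3 has to form and H6-C6 has to break, in the reaction `C[O:8][C:3][CH2:6]c1cccnc1>>C[O:8]/[CH:3]=[CH:6]\c1cccnc1`. On the left, C3 carries two neighbours, O8 of the methoxy group and C6, and it bears no hydrogen. C6 carries the pyridine ring and two hydrogens, one of which is H6. That ring is six-membered, holds one nitrogen and is drawn alike on both sides. On the right, C3 carries O8, the former H6 and C6, while C6 keeps the ring and one hydrogen. C6-C3 rises to a double bond, and the drawing places the methoxy group and the ring on the same side of it. O8-C3 is drawn as a single bond on both sides. C3 and C6 are neighbours, so H6 moves from one atom to the next. The step drawn here, read from left to right, is a 1,2-shift of hydrogen in a singlet carbene.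

The open matters are the position of the transition state, its height and the distances from H6 to its two partners there. Here, the level is B3LYP-D3(BJ)/def2-SVP in the gas phase and the energies are given in electronic energy, unless something else is named; a barrier is counted from the minimum at the reactant end of the path. Also, by bond order is meant the Wiberg bond order in the IAO basis.

Take H6, with C3 and C6 as its partners: at 9% of the stretch of the path in which the bonds change the electronic energy at B3LYP-D3(BJ)/def2-SVP in the gas phase is 7.5 kcal/mol above the minimum at the reactant end of the path, with H6-C3 at 1.81 Å (bond order 0.07), H6-C6 at 1.12 Å (0.85). Where on the path does the transition state lie? The transition state comes at 55% of the stretch of the path in which the bonds change. Which distances does H6 have to C3 and C6 at that point? At 55% of the stretch of the path in which the bonds change the electronic energy at B3LYP-D3(BJ)/def2-SVP in the gas phase is 23.4 kcal/mol above the minimum at the reactant end of the path, with H6-C3 at 1.32 Å (bond order 0.44), H6-C6 at 1.33 Å (0.46). How far have the bond changes come at that saddle point? Judged by how far the bond changes have come at the transition state, 48% on average (under 40% early, over 60% late), the transition state is central; the per cent of the stretch says where it lies on the way, which is another measure. How high is the barrier? For the climb to the saddle point, the calculation finds a 23.4 kcal/mol barrier in electronic energy above the minimum at the reactant end of the path at B3LYP-D3(BJ)/def2-SVP in the gas phase. Beside it stands a 25.1 kcal/mol barrier in electronic energy above the minimum at the reactant end of the path at ωB97M-V/def2-TZVP//B3LYP-D3(BJ)/def2-SVP in the gas phase. The path has a single stage.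

Past the saddle point, H6 is again the atom to look at, with C3 and C6 as its partners: at 74% of the stretch of the path in which the bonds change the electronic energy at B3LYP-D3(BJ)/def2-SVP in the gas phase is 15.4 kcal/mol above the minimum at the reactant end of the path, with H6-C3 at 1.21 Å (bond order 0.71), H6-C6 at 1.52 Å (0.21). At 74% of that stretch the path is not yet at its end: the energy there lies 65.7 kcal/mol above the minimum at the product end of the path. The calculation gives a -50.3 kcal/mol reaction energy in electronic energy between the minima at the two ends of the path at B3LYP-D3(BJ)/def2-SVP in the gas phase.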